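`CC[C:3]#[N+:8][O-:4].C[C:6]#[CH:7]>>CC[c:3]1[n:8][o:4][c:6](C)[cH:7]1`

`CC[C:3]#[N+:8][O-:4].FC(F)(F)[C:6]#[CH:7]>>CC[c:3]1[n:8][o:4][c:6](C(F)(F)F)[cH:7]1`

Each of the two reactions drawn here, read from left to right, is a 1,3-dipolar cycloaddition of a nitrile oxide to an alkyne.

The methyl member and the trifluoromethyl member start from the same nitrile oxide, which carries an ethyl group on C3 and has the atoms C3, N8 and O4 in a chain, with a triple bond C3-N8, a formal positive charge on N8 and a formal negative charge on O4. The second reactant in each reaction is a terminal alkyne with the triple bond C7-C6; C7 carries a hydrogen atom and C6 carries a substituent. Two bonds form in each reaction: C3-C7 joins the carbon end of the nitrile oxide to the terminal alkyne carbon, and O4-C6 joins the oxygen atom to the substituted alkyne carbon. No bond breaks. C3-N8 and C7-C6, triple bonds in the reactants, are ring bonds in the product. The one group that is changed is the substituent on C6: a methyl group in the methyl member, a trifluoromethyl group in the trifluoromethyl member. It sits directly on a reacting atom, the one that receives the new bond to O4. Each product is an isoxazole, a ring of five atoms in the sequence C3, N8, O4, C6, C7, which keeps the ethyl group on C3, the hydrogen atom on C7 and the varied group on C6.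

Both members' barriers are counted from the separated molecules; no structure is optimised anew in the solvent model: the geometries are the gas-phase ones; two barriers that lie 1.0 kcal/mol or less apart count as too close to call; the numbers compared are electronic energies at B3LYP-D3(BJ)/def2-SVP. The barriers in the gas phase are 10.7 kcal/mol for the methyl member and 8.5 kcal/mol for the trifluoromethyl member, a gap of 2.2 kcal/mol with the trifluoromethyl member as the lower. The methyl member comes to a barrier of 12.7 kcal/mol in a conductor-like polarizable continuum model of acetonitrile, the trifluoromethyl member to one of 9.0 kcal/mol; the gap is 3.7 kcal/mol, and the lower barrier is the trifluoromethyl member's. Set against the gas phase, the conductor-like model of acetonitrile moves the methyl member's barrier by +2.0 kcal/mol and the trifluoromethyl member's by +0.5 kcal/mol; with its sign, as the trifluoromethyl member's barrier less the methyl member's, the gap reads -2.2 kcal/mol and then -3.7 kcal/mol: a move of 1.5 kcal/mol. For the 244 pairs counted in this class, which 171 reactions make up, the same change of medium moves a barrier by 2.0 kcal/mol in the median and a pair's gap by 0.4 kcal/mol, sizes without sign; eight of ten gaps move by 0.9 kcal/mol or less; where the gap is called in the gas phase, in 130 pairs, the order holds in the conductor-like model of acetonitrile in 107, turns in none and is too close to call in 23; the class's count takes in this pair too. For a further pair of this class, carry the gap over from the gas phase to the conductor-like model of acetonitrile unchanged and allow 0.9 kcal/mol, which covers eight cases of ten; a single barrier is another matter: its median move, 2.0 kcal/mol, is at least twice the gap's, 0.4 kcal/mol; the 0.9 kcal/mol comes from the spread of the gaps' moves and says nothing of the error of the continuum model. This pair's own move of the gap, 1.5 kcal/mol, lies beyond the 0.9 kcal/mol that covers eight cases of ten; the trifluoromethyl member has the lower barrier in the gas phase and in the conductor-like model of acetonitrile alike: the order holds.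

How often such an estimate holds was counted on some computed cases of the class; for further cases it may hold less often.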